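At the reactant end of the path I have two molecules, each still bonded exactly as drawn. The alkyne is `CC(C)(F)[C:5]#[CH:9]`: its triple bond is C9-C5, with C9 as the terminal carbon carrying one hydrogen, and C5 attached to a carbon that holds a fluorine and two methyl groups. The other molecule is `C[S:8][OH:1]`: S8 carries a methyl group and O1, and O1 carries H1. Neither molecule has a ring, and neither carries a formal charge as drawn.

Written out with the same labels, the reaction is `CC(C)(F)[C:5]#[CH:9].C[S:8][OH:1]>>CC(C)(F)[C:5](=[CH2:9])[S@:8](C)=[O:1]`. As drawn, from left to right, this step is a syn addition of a sulfenic acid to an alkyne over five centres, giving the vinyl sulfoxide.

Reading across the arrow, I do the bookkeeping. H1 leaves O1 and ends up on C9. S8 ends up on C5, and O1 stays on S8. So C9-H1 forms, C5-S8 forms and O1-H1 breaks: two bonds form and one breaks. C9-C5 is drawn triple on the left and double on the right, and O1-S8 is drawn single on the left and double on the right. On the right, C9 carries its original hydrogen and the former H1, which makes it a methylene end, and C5 carries S8. The fluorine and the two methyl groups on the neighbouring carbon are drawn the same on both sides.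

Before any figures, I need the ground rules. Unless something else is named, an energy here is an electronic energy at B3LYP-D3(BJ)/def2-SVP in the gas phase and a barrier is counted from the complex of the two partners. By bond order is meant the Wiberg bond order in the IAO basis.

Now I look at the three bonds on my list, C9-H1, C5-S8 and O1-H1, on the way up. 24% of the way along the stretch of the path in which the bonds change, the electronic energy at B3LYP-D3(BJ)/def2-SVP in the gas phase lies 8.4 kcal/mol above the complex of the two partners; C9-H1 measures 1.86 Å (bond order 0.09), C5-S8 measures 2.64 Å (0.13), O1-H1 measures 0.99 Å (0.78).

The point a chemist asks about is the top of the climb. Where does the transition state lie? The transition state lies at 58% of the stretch of the path in which the bonds change. And how high does it stand? The calculation gives a 12.9 kcal/mol barrier at B3LYP-D3(BJ)/def2-SVP in the gas phase, in electronic energy, above the complex of the two partners. Beside it stands a 15.1 kcal/mol barrier at ωB97M-V/def2-TZVP//B3LYP-D3(BJ)/def2-SVP in the gas phase, in electronic energy, above the complex of the two partners. How far have the bond changes come there? Judged by how far the bond changes have come at the transition state, 36% on average (under 40% early, over 60% late), the transition state is early; the per cent of the stretch says where it lies on the way, which is another measure. The path has a single stage.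

Now back to the atoms that trade partners: H1 between O1 and C9, and S8 with C5. 74% of the way along the stretch of the path in which the bonds change, the electronic energy at B3LYP-D3(BJ)/def2-SVP in the gas phase lies 2.3 kcal/mol above the complex of the two partners; C9-H1 measures 1.14 Å (bond order 0.76), C5-S8 measures 2.23 Å (0.62), O1-H1 measures 1.58 Å (0.16).

The path goes on beyond the point at 74% of that stretch: the energy there is still 21.4 kcal/mol above the minimum at the product end of the path. The step as a whole carries a -19.1 kcal/mol reaction energy at B3LYP-D3(BJ)/def2-SVP in the gas phase, in electronic energy, between the minima at the two ends of the path. Oxidised sulfur needs a larger basis than def2-SVP. With the geometries unchanged, a better level, ωB97M-V/def2-TZVP, gives this step a reaction energy of -26.5 kcal/mol.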